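At the reactant end of the path, before any bond has started to change, the molecule is an open chain of reacting atoms with a phenyl ring on its central carbon. As drawn, the step runs `C/[N:1]=[C:8](\c1ccc(C(F)F)cc1)[N:9]=[N+:6]=[N-:4]>>C[n:1]1[c:8](-c2ccc(C(F)F)cc2)[n:9][n:6][n:4]1`. As drawn, from left to right, this step is an azide-tetrazole ring closure.

The reactant `C/[N:1]=[C:8](/[N:9]=[N+:6]=[N-:4])c1ccc(C(F)F)cc1` holds a carbon-nitrogen double bond between N1 and C8, and an azide chain of three nitrogens, N9, N6 and N4, joined to C8 through N9. In the drawing, N6 carries a formal positive charge and the terminal N4 a formal negative charge. N1 bears a methyl group. C8 has three neighbours: N1, N9 and a carbon of the phenyl ring. That ring holds a difluoromethyl group para to C8. This group is attached to the ring, so it stands on none of the reacting atoms. The reacting atoms form the unbranched sequence N1, C8, N9, N6, N4, and the methyl group and the phenyl ring are the only substituents on it.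

The product `C[n:1]1[n:4][n:6][n:9][c:8]1-c1ccc(C(F)F)cc1` is a tetrazole, a five-membered ring of four nitrogens and one carbon: N1, C8, N9, N6 and N4. The methyl group stays on N1, and the substituted phenyl ring stays on C8. The drawing of the product carries no formal charges.

The two ends of the sequence are joined in this step: N1-N4 forms, and this new bond closes the ring. No bond breaks as drawn, and no atom enters or leaves, so reactant and product are isomers. The remaining changes lie in bonds present on both sides. C8-N9, drawn as a single bond in the reactant, gains double-bond character. N1-C8 and N6-N4, both drawn as double bonds in the reactant, become ring bonds of the tetrazole, and their bond orders go down. N1 goes from two neighbours to three: the methyl carbon, C8 and N4. N4 goes from one neighbour to two: N6 and N1. C8 keeps its three neighbours throughout.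

A bond's progress is the share made of its change in Wiberg bond order from end to end of the path; the energies, electronic, in the gas phase, at B3LYP-D3(BJ)/def2-SVP, count from the minimum at the reactant end of the path. The step has a barrier of 13.1 kcal/mol and a reaction energy of -18.0 kcal/mol. The saddle point in numbers: N1-N4 2.19 Å (bond order 0.32). At the saddle point the forming bond has come 23% of its way; its class, 382 steps computed alike, has a median of 36%, with eight of ten from 23% to 39%: this step lies at the lower edge of that span, within a point of its end. These steps split at their median reaction energy, +0.9 kcal/mol: the half with the lower reaction energies has its saddle points at a median of 25%, the other half at 38%: in this class the bonds have come less far at the saddle points of the steps with the lower reaction energies; this step is of the half with the lower reaction energies. Its class beside two others computed alike, in the order of their median reaction energies; each gives that median and the median of how far the bonds have come at the saddle points: a 1,3-dipolar cycloaddition of an azomethine imine to an alkene, 120 steps: -37.5 kcal/mol, 31%; a 6 pi electrocyclic ring closure, 174 steps: -22.7 kcal/mol, 40%; this step's class, 382 steps: +0.9 kcal/mol, 36%. Eight of ten or more of the steps of this step's class keep within 13 points of its median; allow for as much on a next step of the class; less far the lower that next step's reaction energy. At the more reliable ωB97M-V/def2-TZVP the median reaction energy for this step's class would be about -5 kcal/mol in place of +0.9 kcal/mol, so over half of the steps counted for it are downhill, not uphill.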